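In `O=C(N(C[CH:2]=[CH2:3])c1[c:8]c(c(O)cc1)CN1CCN(CC1)CC)c1nc2c(nc1OC)cccc2>>n1c2c(cccc2)nc(c1C(=O)N1C[CH:2][CH2:3][c:8]2c1ccc(c2CN1CCN(CC1)CC)O)OC`, C8 is the arene carbon that carries the unpaired electron. One neighbour of C8 bears the amide nitrogen, and the other bears the piperazinylmethyl group. The amide nitrogen also carries the allyl group, whose double bond joins C2 to the terminal carbon C3. C3-C8 forms, and C3-C2 becomes a single bond, which leaves the unpaired electron on C2 in the product.

The reaction is a six-membered ring closure by an aryl radical on an allyl group.

What would one expect from these structures? The forecaster reasoned that the aryl radical is very reactive because its unpaired electron occupies an in-plane orbital. The forecaster reasoned that the new sigma bond is far stronger than the pi bond lost, so the step should be strongly exothermic. An early transition state and an intrinsically small barrier should follow. The forecaster argued that the ring closure should add some cost. The tether would have to bend so that the orbital at C8 reaches C3, and the amide nitrogen should resist twisting. The forecaster expected the forming C3-C8 bond to be long, with an early transition state constrained by the ring.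

How far apart are the reacting carbons at the saddle point? The optimised transition state has a C3-C8 length of 2.33 Å at the saddle. The forecast of 2.30 Å for C3-C8 was 0.03 Å too short.

What of the alkene bond? The reactant has C3-C2 of length 1.32 Å in the path's first minimum, and the transition state has a C3-C2 separation of 1.35 Å at the saddle point. The product has C3-C8 measuring 1.52 Å at the path's end, together with C3-C2 at 1.49 Å at the end of the path.

How high is the climb? For the energies, gas-phase electronic energy is meant, counted from the path's first minimum. The origin of the geometries and energies is a neural network potential named OrbMol v2. The ring closure faces a barrier that comes to 4.1 kcal/mol. The blind guess of 8.0 kcal/mol for the barrier turned out 3.9 kcal/mol too high. The path was followed from one starting conformer.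

Where does the step finish? The ring closure carries a reaction energy that comes to -37.1 kcal/mol between the two end minima. The potential was fitted to ωB97M-V/def2-TZVPD.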